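Notes to self on the ring contraction of `O=[C:2]1C[CH:5]=[CH:3][NH:6]1`. The atoms that trade bonds are C2, C5, C3 and N6, and at the saddle point these reacting atoms form a ring of four. Reading the drawn structures: the reactant is a five-membered lactam, with carbonyl carbon C2 bonded to N6, N6 bonded to C3, C3 doubly bonded to C5, and an unlabelled methylene linking C5 back to C2. In the product `[H]/[N:6]=[CH:3]/[C@H:5]1C[C:2]1=O` the nitrogen has left the carbonyl carbon. C2-N6 breaks. C2-C5 forms, so C2, the methylene and C5 now make a three-membered ketone ring. C5-C3 drops to a single bond, and C3-N6 rises to a double bond, which leaves an imine arm hanging from C5. Whole step for reference: `O=[C:2]1C[CH:5]=[CH:3][NH:6]1>>[H]/[N:6]=[CH:3]/[C@H:5]1C[C:2]1=O`.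

Bookkeeping on method. The saddle point and the minima on both sides were optimised at B3LYP-D3(BJ)/def2-SVP in the gas phase. The other levels are single points on those same structures, nothing reoptimised.

Questions I want answered before quoting any of this. How high is the barrier for swapping an amide bond for a cyclopropanone bond? What does each of the other levels make of it? How does the energy of the product end compare from one of these levels to the next?

Convention, stated once: barriers are counted from the minimum at the reactant end of the path; unless something else is named they are given in electronic energy, in the gas phase, at B3LYP-D3(BJ)/def2-SVP.

Barriers. For the climb out of the lactam, with the saddle point and the minima on both sides kept as optimised at B3LYP-D3(BJ)/def2-SVP, the barrier in electronic energy above the minimum at the reactant end of the path in the gas phase comes to 70.8 kcal/mol at B3LYP-D3(BJ)/def2-SVP, 70.8 kcal/mol at B3LYP/def2-SVP and 69.9 kcal/mol at ωB97M-V/def2-TZVP.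

Reaction energies, kept apart from the barriers. The geometry's own level yields a 50.6 kcal/mol reaction energy in electronic energy between the minima at the two ends of the path at B3LYP-D3(BJ)/def2-SVP in the gas phase. With the same functional name and basis set but the correction term left off, the result is a 49.9 kcal/mol reaction energy in electronic energy between the minima at the two ends of the path at B3LYP/def2-SVP//B3LYP-D3(BJ)/def2-SVP in the gas phase. The third level returns a 49.3 kcal/mol reaction energy in electronic energy between the minima at the two ends of the path at ωB97M-V/def2-TZVP//B3LYP-D3(BJ)/def2-SVP in the gas phase.

Shifts of the barrier, same order of levels. For the uncorrected variant, set against B3LYP-D3(BJ)/def2-SVP, B3LYP/def2-SVP//B3LYP-D3(BJ)/def2-SVP moves the barrier, counted from the minimum at the reactant end of the path, by 0.0 kcal/mol, which counts as about the same, both in electronic energy in the gas phase. For the remaining level, set against B3LYP-D3(BJ)/def2-SVP, ωB97M-V/def2-TZVP//B3LYP-D3(BJ)/def2-SVP moves the barrier, counted from the minimum at the reactant end of the path, by 0.9 kcal/mol, which counts as about the same, both in electronic energy in the gas phase.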